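Drawn structures first. `[CH2:7]=[CH:9][C:8](=[CH2:3])C` carries a methyl group on C8, `[CH2:7]=[CH:9][C:8](=[CH2:3])OC` carries a methoxy group on that same atom, and the partner in both members is `[CH2:5]=[C:6](Br)C=O`, with bromine and the aldehyde group together on C6. That group on C8 is the one change. C3 and C7 are the two methylene ends of the diene, C8 and C9 its inner carbons, and C5 is the methylene end of the partner. Two bonds form, C7-C5 and C3-C6. C8 forms no new bond of its own, but it stands right next to C3. A six-membered ring closes through C3, C8, C9, C7, C5 and C6, and in the drawn product the double bond sits between C8 and C9, with the varied group still on C8. The transition state of each member is endo, with the aldehyde carbonyl group s-cis to the reacting C5-C6 double bond, and its reacting atoms form a ring of six.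

The forecaster reasoned that the methoxy group would be a far stronger donor than the methyl group through its oxygen lone pair. It reasoned that this lone pair would raise the highest occupied orbital of the diene and enlarge the coefficient at C3. The forecaster mistook C6 for the more electrophilic alkene carbon, which in this enal is the β carbon C5, and on that premise it expected the methoxy diene to suit C6 better than the methyl diene. The forecaster concluded that the methoxy member would have the lower barrier, and it judged that this electronic effect would fix the size of the gap.

Barriers are counted from the separated molecules; unless something else is named they are given in electronic energy, in the gas phase, at ωB97M-V/def2-TZVP//B3LYP-D3(BJ)/def2-SVP. The blind forecast that the methoxy member would have the lower barrier does not hold: the barrier in electronic energy above the separated molecules at ωB97M-V/def2-TZVP//B3LYP-D3(BJ)/def2-SVP in the gas phase for the methyl member, 15.1 kcal/mol, is lower than that for the methoxy member, 16.8 kcal/mol. As for the size of the gap, the blind forecast of 3.0 kcal/mol for the gap by which the methoxy member would lie below the other, both barriers taken in electronic energy above the separated molecules at ωB97M-V/def2-TZVP//B3LYP-D3(BJ)/def2-SVP in the gas phase, came out 4.7 kcal/mol too large. From the methyl member to the methoxy member, the barrier in electronic energy above the separated molecules at ωB97M-V/def2-TZVP//B3LYP-D3(BJ)/def2-SVP in the gas phase of the methoxy member lies 1.7 kcal/mol above that of the methyl member. Seen a second way, the barrier in electronic energy above the separated molecules at B3LYP-D3(BJ)/def2-SVP in the gas phase for the methoxy member, 8.4 kcal/mol, is higher than that for the methyl member, 6.9 kcal/mol.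

Now the two transition states, bond by bond. By bond order is meant the Wiberg bond order in the IAO basis, by charge the IAO charge, at B3LYP-D3(BJ)/def2-SVP. The group on C8 stands next to C3. The bond to ask about next is C3-C6, then C7-C5. The two members are about the same in the share of its change in bond order that C7-C5 has made, the share of its change in bond order that C3-C6 has made, the charge on C7, the charge on C5 and the charge on C6, all at the transition state. Within each member, C7-C5 is further along than C3-C6 at the transition state of the methyl member, and at the transition state of the methoxy member, C3-C6 is less advanced than C7-C5. On the position along the path, the transition state is early in both members.

The products are `CC1=CCC[C@@](Br)(C=O)C1` and `COC1=CCC[C@@](Br)(C=O)C1`, and at that end of the step, the reaction energy in electronic energy between the separate, relaxed molecules of the two sides at ωB97M-V/def2-TZVP//B3LYP-D3(BJ)/def2-SVP in the gas phase for the methyl member, -49.7 kcal/mol, and that for the methoxy member, -49.2 kcal/mol, are about the same.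

That leaves the atom beside the varied group. At C3, the charge on C3 at the transition state of the methyl member, -0.26 e, is more positive than that at the transition state of the methoxy member, -0.34 e. Does the charge on C3 go along with the barrier in this pair?

In this pair the lower barrier in electronic energy above the separated molecules at ωB97M-V/def2-TZVP//B3LYP-D3(BJ)/def2-SVP in the gas phase goes with the less negative charge on C3 at the transition state.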